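What is the barrier of the step `c1ccc([C:7]#[N+:1][CH2-:2])cc1.[CH2:5]=[CH2:3]>>c1ccc([C:7]2=[N:1][CH2:2][CH2:3][CH2:5]2)cc1` in two kinds of calculation, and what do I allow for on a next step of its class?

Two bonds have to be made, C7-C5 and C2-C3, and none breaks outright; the bond C5-C3 drops to a single bond. As drawn, from left to right, this step is a 1,3-dipolar cycloaddition of a nitrile ylide to an alkene.

Take the ylide partner atom by atom. C7 bears a phenyl ring and is joined by a triple bond to N1. N1 carries the formal positive charge and is bonded to C2, a methylene end with the formal negative charge. The other partner is ethene, in which C5 and C3 are two methylene carbons joined by a double bond, with no substituent on either. The chain of C7, N1 and C2 has two ends, and each end takes one carbon of ethene: C7 takes C5, and C2 takes C3. The product is `c1ccc([C:7]2=[N:1][CH2:2][CH2:3][CH2:5]2)cc1`, with a new five-membered ring of C7, N1, C2, C3 and C5. In it C7 bears the phenyl ring and a double bond to N1, the formal charges are gone, and C2, C3 and C5 are methylene carbons.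

Gas phase, electronic energies, barriers from the separated molecules; the geometries come from B3LYP-D3(BJ)/def2-SVP. 2.2 kcal/mol at B3LYP-D3(BJ)/def2-SVP, 5.1 kcal/mol at ωB97M-V/def2-TZVP: this step's barrier moves by +2.9 kcal/mol between the two. Of its class 105 steps are computed alike: for them that move has a median of +2.7 kcal/mol, and eight of ten lie between +2.2 kcal/mol and +3.2 kcal/mol: this step lies inside that span. With the median of the class added, the barrier at B3LYP-D3(BJ)/def2-SVP met the one at ωB97M-V/def2-TZVP within 0.5 kcal/mol in eight of ten or more of the counted steps; the same sum and allowance serve for a next step computed alike. Taken as it is, this step's barrier at B3LYP-D3(BJ)/def2-SVP misses the one at ωB97M-V/def2-TZVP by 2.9 kcal/mol; with the median added it reads 4.9 kcal/mol and misses by 0.2 kcal/mol: within the allowance. The 105 steps counted do not include this step.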